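How high is the barrier of this step, and what does its transition state look like?

Let us begin with what the forecaster could see, and what not. The forecaster saw the structures and the bonds that change, and it saw no number of the calculation. This is the step: `CC[CH2:1][C:3]1([S@@:6](C)=[O:9])CCCC1>>CC[CH:1]=[C:3]1CCCC1.C[S:6][OH:9]`. As drawn, from left to right, this step is a sulfoxide syn elimination.

Read the drawing slowly. C3 belongs to a five-membered carbon ring and carries the sulfur S6, which bears a methyl group and the oxygen O9. Its neighbour C1 carries an ethyl group and the hydrogen H1. H1 must pass from C1 to O9, C3-S6 breaks, S6-O9 drops to a single bond, and C1-C3 rises to a double bond.

The forecaster reasoned that O9 would reach back to H1 in one internal process with no intermediate. The forecaster argued that a bond to a fully substituted carbon like C3 would break easily. It expected O9 to be a competent base, so that the hydrogen transfer would not be costly. It reasoned that pulling a hydrogen toward an oxygen on the same side as the departing sulfur would carry a cost of its own. It thought that organising the chain would cost rotational freedom as well. From these opposing points it concluded on a single figure for the barrier. The forecaster expected H1 to sit between C1 and O9, and it guessed a length for H1-O9. It expected C3-S6 to be stretched at the transition state, and it guessed a length for that bond too. It reasoned that both changes would be incomplete there, so that the transition state would sit centrally along the path.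

Now take the calculation, starting from the saddle point, which has a single imaginary frequency of 791i cm-1. H1-O9 makes up 57% of the stretching of the three forming and breaking bonds in the imaginary mode, and H1-C1 makes up 42% of the stretching of the three forming and breaking bonds in the imaginary mode.

On the carbon side of the hydrogen, the path begins with H1-C1 measuring 1.10 Å at the reactant end of the path and reaches H1-C1 measuring 1.28 Å at the transition state. On the oxygen side, the product end has H1-O9 measuring 0.98 Å at the product end of the path, while the saddle point has H1-O9 measuring 1.33 Å at the transition state. The forecast of 1.30 Å for H1-O9 is 0.03 Å shorter than the calculated value and counts as a hit.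

The bond to sulfur goes from C3-S6 measuring 1.91 Å at the reactant end of the path to C3-S6 measuring 2.56 Å at the transition state. The forecast of 2.35 Å for C3-S6 is 0.21 Å shorter than the calculated value.

Lengths alone leave the electrons out. The charges are IAO charges and the bond orders are of Wiberg's kind, in the IAO basis, at B3LYP-D3(BJ)/def2-SVP. The saddle point has an H1-O9 bond order of 0.36 at the transition state, an H1-C1 bond order of 0.52 and a C3-S6 bond order of 0.33. Between the two carbons stands a C1-C3 bond order of 1.31. Sulfur starts with a charge of 0.99 e on S6 at the reactant end of the path and arrives at a charge of 0.57 e on S6 at the transition state.

How far has each bond come? H1-O9 has covered 45% of the way to its product bond order, H1-C1 has covered 47% of the way to its product bond order, and C3-S6 has covered 59% of the way to its product bond order. At the transition state, H1-C1 and H1-O9 are about equally far along. The three forming and breaking bonds have made 50% of their change in bond order on average at the transition state. Along the path the bonds change in one stage. Concerning the place of the saddle point on the path, the blind forecast that the transition state would be central holds: the saddle point is central.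

That leaves the energy. The setting, unless another is named: free energy (harmonic, 1 M), ωB97M-V/def2-TZVP//B3LYP-D3(BJ)/def2-SVP, the gas phase, with a barrier measured from the reactant at its lowest located minimum. For the step as a whole, the calculation arrives at a reaction energy that comes to 2.2 kcal/mol in free energy (harmonic, 1 M) between the separate, relaxed molecules of the two sides at ωB97M-V/def2-TZVP//B3LYP-D3(BJ)/def2-SVP in the gas phase. Now the climb itself. On the geometries optimised at B3LYP-D3(BJ)/def2-SVP, the saddle point's and those of the minima on both sides, the barrier in free energy (harmonic, 1 M) above the reactant at its lowest located minimum in the gas phase comes to 17.1 kcal/mol at B3LYP-D3(BJ)/def2-SVP, 19.7 kcal/mol at B3LYP/6-31G(d), 23.0 kcal/mol at B3LYP-D3(BJ)/def2-TZVP, 24.7 kcal/mol at ωB97X-D/6-311+G(d,p) and 29.9 kcal/mol at ωB97M-V/def2-TZVP. The blind forecast of 27.0 kcal/mol for the barrier in free energy (harmonic, 1 M) above the reactant at its lowest located minimum at ωB97M-V/def2-TZVP//B3LYP-D3(BJ)/def2-SVP in the gas phase lies 2.9 kcal/mol under the calculated value.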